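What is the barrier of the step `C=[C:8]1O[C:5](C)=[C:2](O)[C:9]1=[O:6]>>C=[C:8]1O[C:5]1(C)[C:2](O)=[C:9]=[O:6]` in two kinds of calculation, where does it stand among the steps of its class, and what is to be allowed for on a next step of that class?

A methyl group sits on C5 and a hydroxyl group on C2. The ring oxygen joins C5 to C8, and C8 also carries an exocyclic methylene group. C9 is a ketone carbon, double-bonded to O6 and bonded to both C2 and C8. By its class are meant the steps of two public data sets, computed anew, that share its pattern of bonds formed, broken and changed in order between the same elements.

The reactant `C=[C:8]1O[C:5](C)=[C:2](O)[C:9]1=[O:6]` is a five-membered ring made of C2, C5, the ring oxygen, C8 and C9, with a carbon-carbon double bond between C2 and C5 right beside the ketone. C5 and C8 are both bonded to the ring oxygen, and in the reactant they have no bond to each other. Neither structure carries a formal charge, and one molecule gives one molecule, an isomer of the first. The hydroxyl group stays on C2 and the methyl group stays on C5, so the change is confined to the ring skeleton. C5-C8 forms and C9-C8 breaks. C2-C5 drops to a single bond, and C2-C9 rises to a double bond. C9-O6 is drawn as a double bond on both sides of the arrow. What is new in the product `C=[C:8]1O[C:5]1(C)[C:2](O)=[C:9]=[O:6]` is a three-membered ring of C5, C8 and the oxygen, with C5 bearing the methyl group and a ketene chain, in which C2 holds the hydroxyl group. At the saddle point four of the five labelled atoms, C2, C5, C8 and C9, form a ring, and C9-O6 lies outside it.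

The geometries come from B3LYP-D3(BJ)/def2-SVP; the barriers, electronic energies in the gas phase, count from the minimum at the reactant end of the path. This step's barrier is 87.5 kcal/mol at B3LYP/def2-SVP and 87.8 kcal/mol at B3LYP-D3(BJ)/def2-SVP: it moves by +0.3 kcal/mol. Over 808 steps of the class, computed alike, that change has a median of -0.4 kcal/mol; its middle eight tenths run from -1.4 kcal/mol to +0.4 kcal/mol: this step lies inside that span. A small median move, -0.4 kcal/mol: what counts on a next step of this class computed alike is the allowance, 1.0 kcal/mol around the barrier at B3LYP/def2-SVP with the median added: it held in eight of ten or more of these steps. On this step itself 87.5 kcal/mol with the median added gives 87.1 kcal/mol, 0.7 kcal/mol from the 87.8 kcal/mol at B3LYP-D3(BJ)/def2-SVP: within that allowance; taken as it is, the barrier at B3LYP/def2-SVP misses that at B3LYP-D3(BJ)/def2-SVP by 0.3 kcal/mol; this step is one of the 808 steps counted.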